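`C[Se@@:7](=[O:4])[CH:8]1CC(C#N)(C#N)[CH2:3]1`

Which bonds must you make and break among H3, O4, C3, C8 and Se7 in `C[Se@@:7](=[O:4])[CH:8]1CC(C#N)(C#N)[CH2:3]1>>C[Se:7][OH:4].N#CC1(C#N)C[CH:8]=[CH:3]1`? The step drawn here, read from left to right, is a selenoxide syn elimination. Start with the reactant, `C[Se@@:7](=[O:4])[CH:8]1CC(C#N)(C#N)[CH2:3]1`. What do you see? You see a four-membered ring of carbon atoms. C8 bears the selenium, and C3, its ring neighbour, carries H3. The ring carbon on the other side of C3 bears two cyano groups, and a methylene carbon links that carbon back to C8. Se7 carries a methyl group, C8 and O4, with O4 drawn on a double bond. Now the changes: H3-O4 forms, H3-C3 breaks and C8-Se7 breaks. C3-C8 rises to a double bond, and Se7-O4 drops to a single bond. What comes out? You get `N#CC1(C#N)[CH:3]=[CH:8]C1`, where C3 and C8 each bear one hydrogen, and `C[Se:7][OH:4]`, where Se7 is bound to the methyl group and O4, and O4 bears the former H3. At the saddle point the reacting atoms form a ring of five atoms: H3, C3, C8, Se7 and O4. Electronic energies in the gas phase, barriers from the reactant at its lowest located minimum; both levels on geometries from B3LYP-D3(BJ)/def2-SVP. The barrier of this step: 19.7 kcal/mol at B3LYP/def2-SVP; 20.2 kcal/mol at B3LYP-D3(BJ)/def2-SVP; the move, +0.5 kcal/mol. In its class 151 steps are computed alike, median move +0.8 kcal/mol; eight of ten moves range from +0.1 kcal/mol to +1.9 kcal/mol: this step lies inside that span. Here the allowance outweighs the class's median move, +0.8 kcal/mol; the B3LYP-D3(BJ)/def2-SVP barrier of a next step computed alike is estimated from its B3LYP/def2-SVP barrier by adding the class's median, and 1.1 kcal/mol is the allowance: in the class itself that held for eight of ten or more of the steps. Taken as it is, this step's barrier at B3LYP/def2-SVP misses the one at B3LYP-D3(BJ)/def2-SVP by 0.5 kcal/mol; with the median added it reads 20.5 kcal/mol and misses by 0.3 kcal/mol: within the allowance. This step is not among the 151 steps counted. B3LYP-D3(BJ)/def2-SVP puts this step's barrier too low: on the same geometries ωB97M-V/def2-TZVP gives 27.5 kcal/mol.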